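The question is which bonds change in the step `CS[C:2](=[S:8])[O:3][CH2:5][C@@H:4](C)C=O>>CS[C:2]([SH:8])=[O:3].C[C:4](C=O)=[CH2:5]`, and how high its barrier stands. The step drawn here, read from left to right, is a Chugaev elimination.

The reactant `CS[C:2](=[S:8])[O:3][CH2:5][C@@H:4](C)C=O` is one open-chain molecule. At one end stands C2, which carries a methylthio group, a double bond to the sulfur S8, and the oxygen O3. O3 links C2 to the methylene carbon C5, and C5 is bonded to C4. As drawn, C4 is a stereocentre: it bears a methyl group, a formyl group and the hydrogen H4. Read along the chain, the reacting atoms run S8, C2, O3, C5, C4, H4, with the two ends of that row being the sulfur that takes up the hydrogen and the hydrogen itself. The methyl group and the formyl group on C4 and the methylthio group on C2 keep all their bonds.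

Two bonds break in this step: H4-C4 and C5-O3. The breaking of C5-O3 cuts the chain, so two molecules result. One bond forms: H4-S8. Three further bonds change their order: C4-C5 rises to a double bond, O3-C2 rises to a double bond, and C2-S8 drops to a single bond. At the saddle point the six reacting atoms form a ring of six atoms.

What is new in `CS[C:2](=[O:3])[SH:8]` is the carbonyl group at C2, with O3 as its oxygen, and a thiol group at S8, which now bears the former H4. What is new in `[CH2:5]=[C:4](C)C=O`, methacrolein, is the carbon-carbon double bond, with C5 as a terminal methylene carbon.

Electronic energies in the gas phase, barriers from the reactant at its lowest located minimum; both levels on geometries from B3LYP-D3(BJ)/def2-SVP. The barrier of this step: 35.4 kcal/mol at B3LYP/def2-SVP; 34.9 kcal/mol at B3LYP-D3(BJ)/def2-SVP; the move, -0.5 kcal/mol. Over 94 steps of the class, computed alike, that change has a median of -0.5 kcal/mol; its middle eight tenths run from -1.6 kcal/mol to +0.8 kcal/mol: this step lies inside that span. A small median move, -0.5 kcal/mol: what counts on a next step of this class computed alike is the allowance, 1.3 kcal/mol around the barrier at B3LYP/def2-SVP with the median added: it held in eight of ten or more of these steps. For this step the sum is 34.9 kcal/mol and the barrier at B3LYP-D3(BJ)/def2-SVP 34.9 kcal/mol: 0.0 kcal/mol apart, within the allowance; taken as it is, the barrier at B3LYP/def2-SVP misses that at B3LYP-D3(BJ)/def2-SVP by 0.5 kcal/mol; this step is one of the 94 steps counted.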